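`COC/[N:1]=[C:9](\C)[O:4][C:6](C)=O>>COC[N:1]([C:9](C)=[O:4])[C:6](C)=O`

`C[C:6](=O)[O:4]/[C:9](C)=[N:1]/c1cccnc1>>C[C:6](=O)[N:1](c1cccnc1)[C:9](C)=[O:4]`

Each of the two reactions drawn here, read from left to right, is a Mumm rearrangement.

The one difference between these two drawings is the group on N1: the methoxymethyl member carries a methylene joined to a methoxy oxygen there, and the 3-pyridyl member a six-membered pyridine ring, bonded through a ring carbon that has one carbon between it and the ring nitrogen. Everything else in the two starting molecules is shared. Each is an acetylated imidate: N1 is double-bonded to C9, C9 carries a methyl group and O4, and O4 is capped by an acetyl group through its carbonyl carbon C6. In both reactions the new bond N1-C6 forms and O4-C6 breaks, so the acetyl group ends up on nitrogen. In the same step C9-N1 drops to a single bond and C9-O4 rises to a double bond. The changed group is attached directly to N1, an atom that takes on a new bond, and none of its own bonds form or break. The products are imides: N1 holds two acetyl groups, built on C6 and C9, along with the group it started with, methoxymethyl in one product and 3-pyridyl in the other.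

At 1.0 kcal/mol or less a gap counts as too close to call; the barriers are told in electronic energy, in the gas phase; the two barriers have one kind of zero: the reactant at its lowest located minimum; both levels are asked on one set of geometries, optimised at B3LYP-D3(BJ)/def2-SVP.

The methoxymethyl member's barrier stands at 16.4 kcal/mol and the 3-pyridyl member's at 17.6 kcal/mol at B3LYP-D3(BJ)/def2-SVP: the two lie 1.2 kcal/mol apart, and the methoxymethyl member has the lower barrier.

At B3LYP-D3(BJ)/def2-TZVP, the methoxymethyl member has a barrier of 16.4 kcal/mol and the 3-pyridyl member one of 17.7 kcal/mol: the methoxymethyl member has the lower one, by 1.3 kcal/mol.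

Between B3LYP-D3(BJ)/def2-SVP and B3LYP-D3(BJ)/def2-TZVP the two barriers move by 0.0 kcal/mol (the methoxymethyl member) and +0.1 kcal/mol (the 3-pyridyl member): the gap (the 3-pyridyl member's barrier less the methoxymethyl member's) goes from +1.2 kcal/mol to +1.3 kcal/mol and so moves by 0.1 kcal/mol.

Across 136 counted pairs of 109 reactions in this class, the same change of level moves a barrier by 0.5 kcal/mol in the median and a pair's gap by 0.2 kcal/mol, sizes without sign; eight of ten gaps move by 0.4 kcal/mol or less; the order that is called at B3LYP-D3(BJ)/def2-SVP, in 70 pairs, stands at B3LYP-D3(BJ)/def2-TZVP in 67, is turned round in none and is too close to call in 3; this pair is among those counted.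

Turning to a further pair of the class, the gap at B3LYP-D3(BJ)/def2-SVP carries over to B3LYP-D3(BJ)/def2-TZVP as it is, within 0.4 kcal/mol in eight cases of ten; the barriers themselves move at least twice as far: 0.5 kcal/mol in the median against 0.2 kcal/mol; these numbers are on the change of level alone, not on how true either level is.

The gap of this pair moves by 0.1 kcal/mol, which lies within the 0.4 kcal/mol of eight in ten; and the order stands: the lower barrier is the methoxymethyl member's at B3LYP-D3(BJ)/def2-SVP and at B3LYP-D3(BJ)/def2-TZVP.

How often such an estimate holds was counted on some computed cases of the class; for further cases it may hold less often.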